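`N#CC[C:3]#[N+:1][S-:9].C/[N:6]=[CH:8]/CC(F)(F)F`

Start with what stays put. Both reactions use the same partner, `N#CCC#[N+][S-]`, and in both it meets an imine with a methyl group on N6. The same atoms react in both, as drawn here for the trifluoromethyl member: `N#CC[C:3]#[N+:1][S-:9].C/[N:6]=[CH:8]/CC(F)(F)F>>C[N:6]1[C:3](CC#N)=[N:1][S:9][C@H:8]1CC(F)(F)F`. C3-N6 forms. S9-C8 forms. N6-C8 drops to a single bond, and C3-N1 drops to a double bond. The product, `CN1C(CC#N)=NS[C@H]1CC(F)(F)F`, holds a five-membered ring.

Now the one change. The trifluoromethyl member has the imine `C/[N:6]=[CH:8]/CC(F)(F)F`. The cyanomethyl member has the imine `C/[N:6]=[CH:8]/CCC#N`. C8 carries a methylene group in both. That methylene carries the varied group: trifluoromethyl in one, cyanomethyl in the other. The change sits further off, on no atom that gains a bond and next to none.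

I have three questions. What happens to the barrier? How far have the two new bonds come at the transition state? How evenly do they move?

The barrier comes first. I fix my terms: unless something else is named, an energy here is an electronic energy at ωB97M-V/def2-TZVP on geometries from B3LYP-D3(BJ)/def2-SVP in the gas phase, and a barrier is counted from the separated molecules. In the calculation, from the trifluoromethyl member to the cyanomethyl member the barrier in electronic energy above the separated molecules at ωB97M-V/def2-TZVP//B3LYP-D3(BJ)/def2-SVP in the gas phase goes down by 1.3 kcal/mol, from -1.0 kcal/mol to -2.3 kcal/mol.

Next, the transition states. I fix the measure of bond change too: the bond orders are of Wiberg's kind, in the IAO basis, at B3LYP-D3(BJ)/def2-SVP. Where on the path do they stand? The transition state is early in both members.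

The varied group hangs off the carbon on C8. S9-C8 is the bond I ask about now. C3-N6 comes then, at the other end of the new ring. How far has each one come in the two members? The two members are about the same in the mean share of their change in bond order that the two forming bonds have made, the share of its change in bond order that C3-N6 has made and the share of its change in bond order that S9-C8 has made, all at the transition state.

I note that and turn to the evenness of the two bonds. The synchronicity at the transition state of the cyanomethyl member, 0.79, is larger than that at the transition state of the trifluoromethyl member, 0.73.

Now I go to the end of the step, the ring product in each member. The reaction energy in electronic energy between the separate, relaxed molecules of the two sides at ωB97M-V/def2-TZVP//B3LYP-D3(BJ)/def2-SVP in the gas phase for the trifluoromethyl member, -53.5 kcal/mol, and that for the cyanomethyl member, -53.9 kcal/mol, are about the same.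

One last check: the two barriers on the method that made the geometries. The calculation has a barrier of -5.8 kcal/mol in electronic energy above the separated molecules at B3LYP-D3(BJ)/def2-SVP in the gas phase for the trifluoromethyl member. Beside it stands a barrier of -6.8 kcal/mol in electronic energy above the separated molecules at B3LYP-D3(BJ)/def2-SVP in the gas phase for the cyanomethyl member.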